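Student: In `C1=N[CH2:6][CH2:4][O:7]1>>C(=N/[CH3:6])/[O+:7]=[CH-:4]`, which bonds have to be made and broken, and how does the barrier of this step stand between two kinds of calculation?

Tutor: One bond has to form, C6-H4, and two have to break, C4-H4 and C4-C6. A class means here the same pattern of bonds that form, break or change their order, between the same elements; its members are steps of two public data sets, computed anew.

Start with the reactant, `C1=N[CH2:6][CH2:4][O:7]1`. It is a five-membered ring of O7, C4, C6, a nitrogen and one further carbon. That further carbon carries one hydrogen, is double-bonded to the nitrogen and is single-bonded to O7. The nitrogen is single-bonded to C6, C6 to C4, and C4 to O7, which closes the ring. C4 and C6 are both methylene carbons, each with two hydrogens, and H4 is one of the two on C4. The ring carries no substituents, and the reactant has no formal charge.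

Now follow the reacting atoms. H4 leaves C4 and ends up on C6. In the same step C4-C6 breaks. It is a bond of the ring, so the ring opens. C4-O7 rises to a double bond. At the saddle point, H4, C4 and C6 form a ring of three atoms, and C4-O7 lies outside that ring.

The product, `[CH-:4]=[O+:7]/C=N\[CH3:6]`, is an open chain. C6 is now a methyl group on the nitrogen. C4 is a terminal carbon with one hydrogen and a formal negative charge, and O7 bears a formal positive charge.

Barriers from the minimum at the reactant end of the path, in electronic energy, in the gas phase, on geometries optimised at B3LYP-D3(BJ)/def2-SVP. From B3LYP/def2-SVP to B3LYP-D3(BJ)/def2-SVP this step's barrier goes from 86.2 kcal/mol to 85.8 kcal/mol: by -0.4 kcal/mol. Eight of ten of the 223 steps of its class computed alike show a move between -0.6 kcal/mol and +0.2 kcal/mol, with a median of -0.3 kcal/mol: this step lies inside that span. Between B3LYP/def2-SVP and B3LYP-D3(BJ)/def2-SVP the class's median move is small, -0.3 kcal/mol: on a next step of this class computed alike it is the allowance that counts: 0.5 kcal/mol around the barrier at B3LYP/def2-SVP with the median added, as in eight of ten or more of these steps. For this step too the sum came within the allowance: 85.9 kcal/mol, 0.1 kcal/mol from its barrier at B3LYP-D3(BJ)/def2-SVP; with nothing added the two barriers lie 0.4 kcal/mol apart; this step is itself among the 223 steps counted.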